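A student asks: what has to happen in the step `CC(C)(N[CH:7](C)C)[C:3](C)=[O:8]>>CC1(C)N[C:7](C)(C)[C:3]1(C)[OH:8]`, and what barrier does it have in two kinds of calculation?

Two bonds have to be made, C7-C3 and O8-H7, one has to be broken, C7-H7, and C3-O8 drops to a single bond.

Its class: steps of two public data sets, computed anew, in which bonds between the same elements form, break and change their order in the same pattern.

Let us go through the reactant slowly. It is a neutral ketone that also contains a secondary amine. C3 is the carbonyl carbon. It carries O8 by a double bond, one methyl group, and a neighbouring carbon that has no hydrogen on it. That neighbouring carbon carries two methyl groups and the nitrogen. The nitrogen holds one hydrogen of its own and is joined to C7. C7 is the central carbon of an isopropyl group, so it bears two methyl groups and H7. Follow the chain from C3 and you pass the neighbouring carbon and the nitrogen to reach C7, which puts C3 and C7 three bonds apart as drawn.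

Now look at what the step asks of these atoms. H7 passes from C7 to O8, and C7 takes up C3 as a new partner in the place of H7. At the saddle point, C7, H7, O8 and C3 form a ring of four atoms.

The product is an isomer of the reactant, and what is new in it is a saturated ring of four atoms, three carbons and the nitrogen, closed by the new bond C7-C3. C3 now bears a hydroxyl group beside its methyl group, and C7 bears no hydrogen.

Electronic energies in the gas phase, barriers from the minimum at the reactant end of the path; both levels on geometries from B3LYP-D3(BJ)/def2-SVP.

The barrier of this step: 85.6 kcal/mol at M06-2X/def2-TZVP; 85.0 kcal/mol at ωB97M-V/def2-TZVP; the move, -0.6 kcal/mol.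

The class's own record, 95 steps computed alike: a median move of -0.4 kcal/mol, eight of ten from -1.8 kcal/mol to +0.6 kcal/mol: this step lies inside that span.

The class's median move, -0.4 kcal/mol, is small: what counts on a next step of this class computed alike is the allowance: the barrier at M06-2X/def2-TZVP with the median added came within 1.4 kcal/mol of the barrier at ωB97M-V/def2-TZVP in eight of ten or more of these steps.

This step's own sum, 85.2 kcal/mol, misses its barrier at ωB97M-V/def2-TZVP by 0.2 kcal/mol: within the allowance; taken as it is, the barrier at M06-2X/def2-TZVP misses that at ωB97M-V/def2-TZVP by 0.6 kcal/mol; this step is itself among the 95 steps counted.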